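`COc1ccc([CH:7]=[N+:8]=[N-:9])cc1.FC(F)(F)[C:2]#[CH:6]>>COc1ccc([C@@H:7]2[N:8]=[N:9][C:2](C(F)(F)F)=[CH:6]2)cc1`

`c1ccc([CH:7]=[N+:8]=[N-:9])cc1.FC(F)(F)[C:2]#[CH:6]>>FC(F)(F)[C:2]1=[CH:6][C@@H:7](c2ccccc2)[N:8]=[N:9]1`

Read from left to right, both reactions drawn here are of one class: each is a 1,3-dipolar cycloaddition of a diazo compound to an alkyne.

One thing separates the two drawings: the 4-methoxyphenyl member has a methoxy group on its aromatic ring where the phenyl member has a hydrogen. In both members the diazo compound has a carbon, C7, that carries one hydrogen and the aromatic ring. C7 is double-bonded to N8, which is double-bonded to the end nitrogen N9. As drawn, N8 has the formal positive charge and N9 the formal negative one. The alkyne partner is the same in both: its end carbon C6 carries a hydrogen, and C2 carries the trifluoromethyl group.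

Two bonds form, C7-C6 and N9-C2. No bond comes apart entirely. C7-N8 drops to a single bond, and the triple bond C6-C2 is drawn as a double bond in the product.

The aromatic ring sits directly on C7, an atom that gains a bond. The methoxy group stands on the ring carbon opposite that attachment, further off: it is on no reacting atom and next to none.

Each product is a neutral five-membered ring made of C7, N8, N9, C2 and C6, with a double bond between the two nitrogens and another between C2 and C6. C7 keeps its hydrogen and aromatic ring, and C2 keeps the trifluoromethyl group.

The two barriers have one kind of zero: the separated molecules; the numbers compared are electronic energies at B3LYP-D3(BJ)/def2-SVP; the geometries come from the gas phase for both media; two barriers that lie 1.0 kcal/mol or less apart count as too close to call.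

For the 4-methoxyphenyl member the barrier in the gas phase is 7.3 kcal/mol, for the phenyl member it is 8.4 kcal/mol, a gap of 1.1 kcal/mol with the 4-methoxyphenyl member as the lower.

The 4-methoxyphenyl member comes to a barrier of 7.4 kcal/mol in a conductor-like polarizable continuum model of toluene, the phenyl member to one of 8.4 kcal/mol, a gap of 1.0 kcal/mol: too close to call.

From the gas phase to the conductor-like model of toluene the 4-methoxyphenyl member's barrier moves by +0.1 kcal/mol and the phenyl member's by 0.0 kcal/mol; the gap between the two, counted as the phenyl member's barrier less the 4-methoxyphenyl member's, changes from +1.1 kcal/mol to +1.0 kcal/mol, by 0.1 kcal/mol.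

Taking the counted pairs of the class together, 326 pairs of 312 reactions, a barrier's move has a median size of 0.9 kcal/mol, a gap's move one of 0.3 kcal/mol, and eight of ten gaps move by no more than 0.7 kcal/mol; where the gap is called in the gas phase, in 225 pairs, the order holds in the conductor-like model of toluene in 211, turns in none and is too close to call in 14; this pair is among those counted.

Where a further pair of the class comes in, what the gap is in the gas phase serves as the estimate in the conductor-like model of toluene, and 0.7 kcal/mol is what eight of ten keep within; against a gap's 0.3 kcal/mol, a barrier's own median move is 0.9 kcal/mol: twice as much or more; none of these numbers says how accurate the continuum model is.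

With 0.1 kcal/mol, the move of this pair's gap lies within the 0.7 kcal/mol that eight of ten keep; the 4-methoxyphenyl member has the lower barrier in the gas phase; in the conductor-like model of toluene the two are too close to call.

How often such an estimate holds was counted on some computed cases of the class; for further cases it may hold less often.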